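`CC(C)O/[C:4](=[C:2](\C)[N-:6][N+:3]#[C:9]C)[CH3:5]`

The bond to make is H5-C9 and the bond to break is H5-C5, in this reaction: `CC(C)O/[C:4](=[C:2](\C)[N-:6][N+:3]#[C:9]C)[CH3:5]>>CC(C)O[C:4](/[C:2](C)=[N:6]\[N:3]=[CH:9]\C)=[CH2:5]`. As drawn, from left to right, this step is a [1,6] shift of hydrogen from a methyl group, cis to the dipole on the far carbon of the vinyl group, to the nitrile carbon of an N-vinyl nitrile imine, giving an azine. This shift is one of two rival steps of this nitrile imine, and this calculation does not show it to beat the other, ring closure to a 4H-pyrazole.

Look at the left side of the drawing. C5 is a methyl carbon on C4, and C4 also carries the isopropoxy group and a double bond to C2. C2 bears a methyl group and N6. N6 carries the formal minus charge and N3 the formal plus charge, and N3 has a triple bond to C9, which holds a methyl group of its own. On the right side both formal charges are gone, C9 holds the former H5, and C5 is a methylene end. As drawn, C5-C4 rises to a double bond, C2-N6 rises to a double bond, and C4-C2 drops to a single bond. N3-C9 is drawn as a double bond on the right.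

Three things are open. How high is the saddle point for moving H5? How much does that number depend on the kind of energy quoted? And where does the step end up?

To keep the count straight, unless the sentence names something else, read every energy as electronic energy at ωB97M-V/def2-TZVP on geometries from B3LYP-D3(BJ)/def2-SVP in the gas phase and every barrier as measured from the minimum at the reactant end of the path. For H5 passing between C5 and C9, the calculation finds a 20.3 kcal/mol barrier in electronic energy above the minimum at the reactant end of the path at ωB97M-V/def2-TZVP//B3LYP-D3(BJ)/def2-SVP in the gas phase. That is the bare number, and a chemist planning a reaction will hear others quoted for the same saddle point.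

Adding the zero-point term, the step carries a 17.6 kcal/mol barrier in electronic energy with zero-point energy above the minimum at the reactant end of the path at ωB97M-V/def2-TZVP//B3LYP-D3(BJ)/def2-SVP in the gas phase. The next entry on the list is a 16.7 kcal/mol barrier in enthalpy above the minimum at the reactant end of the path at ωB97M-V/def2-TZVP//B3LYP-D3(BJ)/def2-SVP in the gas phase. Moving on to free energy, the saddle point stands at a 19.0 kcal/mol barrier in free energy (harmonic, 1 atm) above the minimum at the reactant end of the path at ωB97M-V/def2-TZVP//B3LYP-D3(BJ)/def2-SVP in the gas phase. A different handling of the low modes brings an 18.6 kcal/mol barrier in free energy (low modes after Grimme, 1 atm) above the minimum at the reactant end of the path at ωB97M-V/def2-TZVP//B3LYP-D3(BJ)/def2-SVP in the gas phase.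

The standard state of a free energy for dissolved species is the fixed concentration or pressure at which each species is counted as present. With that reference changed, the harmonic treatment comes to a 19.0 kcal/mol barrier in free energy (harmonic, 1 M) above the minimum at the reactant end of the path at ωB97M-V/def2-TZVP//B3LYP-D3(BJ)/def2-SVP in the gas phase. The same change on the low-mode treatment brings an 18.6 kcal/mol barrier in free energy (low modes after Grimme, 1 M) above the minimum at the reactant end of the path at ωB97M-V/def2-TZVP//B3LYP-D3(BJ)/def2-SVP in the gas phase.

Now the end of the step. The step has a reaction energy of -31.9 kcal/mol in electronic energy between the minima at the two ends of the path at ωB97M-V/def2-TZVP//B3LYP-D3(BJ)/def2-SVP in the gas phase. The same step has a reaction energy of -25.1 kcal/mol in electronic energy between the minima at the two ends of the path at B3LYP-D3(BJ)/def2-SVP in the gas phase.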